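`[CH2:4]=[N+:2]=[N-:9].CC(C)(C)[CH:1]=[C:7](C)C`

Diazomethane, `C=[N+]=[N-]`, is the dipole in both reactions of this pair. Its partner is an alkene with two methyl groups on one carbon, C7, and one hydrogen on the other, C1. The remaining position on C1 is the one that varies. In `CC(C)=CC(C)(C)C` it holds a tert-butyl group, a quaternary carbon with three methyl groups; in `COC(C=C(C)C)OC` it holds a dimethoxymethyl group, an acetal carbon with two oxygens and a hydrogen. The reaction as drawn for the tert-butyl member is `[CH2:4]=[N+:2]=[N-:9].CC(C)(C)[CH:1]=[C:7](C)C>>CC(C)(C)[C@@H:1]1[N:9]=[N:2][CH2:4][C:7]1(C)C`. Two bonds form: C4-C7 joins the methylene end of the dipole to the dimethyl carbon, and N9-C1 joins the terminal nitrogen to the carbon with the varied group. C7-C1 drops to a single bond, C4-N2 drops to a single bond, and a ring of five atoms closes. The varied group sits directly on C1, an atom that takes part in a forming bond.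

The forecaster reasoned that diazomethane would act as the nucleophilic partner, and that the barrier should drop as the alkene is made more electron-poor. It reasoned that the acetal carbon would pull electron density out of the double bond and lower the empty orbital of the alkene. The tert-butyl group was expected to release electron density and weaken that interaction. The forecaster thought that the ether oxygens could also stabilize positive charge developing on the nitrogen end of the dipole. The forecaster judged that three methyl groups fixed on one carbon would stand more in the way of the incoming nitrogen than the flexible acetal would. The forecaster concluded that the dimethoxymethyl member would have the lower barrier, and that the electronic effect would supply the larger part of the gap.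

What follows is electronic energy at ωB97M-V/def2-TZVP on geometries from B3LYP-D3(BJ)/def2-SVP in the gas phase, with each barrier counted from the separated molecules, wherever nothing else is named. The blind forecast that the dimethoxymethyl member would have the lower barrier holds: the barrier in electronic energy above the separated molecules at ωB97M-V/def2-TZVP//B3LYP-D3(BJ)/def2-SVP in the gas phase for the dimethoxymethyl member, 16.9 kcal/mol, is lower than that for the tert-butyl member, 20.4 kcal/mol. In the calculation, the barrier in electronic energy above the separated molecules at ωB97M-V/def2-TZVP//B3LYP-D3(BJ)/def2-SVP in the gas phase of the tert-butyl member lies 3.5 kcal/mol above that of the dimethoxymethyl member. As for the size of that gap, the blind forecast of 2.5 kcal/mol for the gap by which the dimethoxymethyl member would lie below the other, both barriers taken in electronic energy above the separated molecules at ωB97M-V/def2-TZVP//B3LYP-D3(BJ)/def2-SVP in the gas phase, came out 1.0 kcal/mol too small, which counts as a hit.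

The saddle point of each member holds the reacting atoms in a ring of five atoms. The bond orders are of Wiberg's kind, in the IAO basis, at B3LYP-D3(BJ)/def2-SVP. Two bonds are forming there, N9-C1 on the atom that carries the varied group and C4-C7 on its neighbour C7. How far has each come in the two members? The two members are about the same in the mean share of their change in bond order that the two forming bonds have made, the share of its change in bond order that C4-C7 has made, the share of its change in bond order that N9-C1 has made and the synchronicity, all at the transition state. Placed along the path, the transition state is early in both members.

At the end of the step stands the five-membered ring with its nitrogen-nitrogen double bond, and for the two rings the reaction energy in electronic energy between the separate, relaxed molecules of the two sides at ωB97M-V/def2-TZVP//B3LYP-D3(BJ)/def2-SVP in the gas phase for the dimethoxymethyl member, -40.0 kcal/mol, is lower than that for the tert-butyl member, -38.7 kcal/mol. The energies can also be read at the level used for the geometries: the barrier in electronic energy above the separated molecules at B3LYP-D3(BJ)/def2-SVP in the gas phase for the dimethoxymethyl member, 13.6 kcal/mol, is lower than that for the tert-butyl member, 16.2 kcal/mol.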